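The forecaster had the two drawn molecules, the drawn product, the list of bonds that change and the name of the method; it had no geometry, no energy and no orbital. What stands on the page is this: partner A is `[CH2:9]=[CH:8][C:6](=[CH2:7])S(C)(=O)=O`, which bears C6, C7, C8 and C9, and partner B is `N#C/[CH:5]=[CH:1]/C#N`, which bears C1 and C5. In partner A the methylsulfonyl group sits on C6, an inner carbon of the four-carbon chain, and C7 and C9 are the two methylene ends. In partner B each of C1 and C5 bears one cyano group, and the two groups lie across the double bond from each other. The product `CS(=O)(=O)[C:6]1=[CH:8][CH2:9][C@@H:5](C#N)[C@H:1](C#N)[CH2:7]1` is a six-membered ring. To get there, C9-C5 forms and C7-C1 forms. The inner bond C8-C6 rises to a double bond. C9-C8, C6-C7 and C5-C1 each drop to a single bond.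

From these drawings the forecaster reasoned that both molecules carry groups that pull electrons away. It thought that the two cyano groups would suit a diene with electrons to spare, but that the sulfonyl group would deplete this one. The orbital match should therefore be poorer than in a classic pairing, and the barrier was expected to go up with it. The forecaster added a penalty for bringing two free molecules into one tight arrangement, which it expected to push the free-energy barrier up again. On the lengths, the forecaster argued that the symmetric alkene could not decide anything, so that the diene should set any difference between the two ends. It reasoned that the sulfonyl group would drain C7, the direct neighbour of C6, and that C9 should be the better end for bonding. C9-C5 was therefore expected to be the shorter of the two new contacts and C7-C1 the longer. The forecaster pictured both contacts as still stretched but the ring as already organised, and it guessed a transition state in the middle of the path.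

Now the optimised saddle point, where the reacting atoms form a ring of six. For the contact at the far end of the chain from the sulfonyl group, the calculation finds C9-C5 at 2.30 Å at the transition state. The forecast of 2.15 Å for C9-C5 came out 0.15 Å too short, which counts as a hit. The other contact, at the methylene end next to C6, comes out as C7-C1 at 2.23 Å. On that distance, the forecast of 2.30 Å for C7-C1 came out 0.07 Å too long, which counts as a hit. Setting the two side by side, C9-C5 at the transition state, 2.30 Å, is longer than C7-C1, 2.23 Å. The guess that C9-C5 would be the shorter contact does not hold. At the end of the path the two are ordinary ring bonds, with C9-C5 at 1.56 Å at the product end of the path and C7-C1 at 1.55 Å.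

How far have the bonds come at the saddle point? A word on the measure is needed here: by bond order is meant the Wiberg bond order in the IAO basis, by charge the IAO charge, at B3LYP-D3(BJ)/def2-SVP. By that measure C9-C5 has made 33% of its change in bond order at the transition state, and C7-C1 has made 35% of its change in bond order. The computed structure also carries a synchronicity of 0.97 at the transition state. The bonds inside the two partners can be read the same way: the alkene shows C5-C1 with a bond order of 1.40 at the transition state, and the inner bond of the chain shows C8-C6 with a bond order of 1.35. As to where on the path this structure lies, the blind forecast that the transition state would be central does not hold: this is an early transition state.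

The orbitals come next. In the calculation the gap from the HOMO of partner A to the LUMO of partner B at B3LYP-D3(BJ)/def2-SVP, 4.1 eV, is smaller than the gap from the HOMO of partner B to the LUMO of partner A at B3LYP-D3(BJ)/def2-SVP, 6.7 eV. Charge moves between the molecules as well: partner A has given up 0.15 e of charge at the transition state.

That leaves the height of the climb, and with it a convention: unless something else is named, an energy here is a free energy (harmonic, 1 M) at PBE0-D3(BJ)/def2-SVP on geometries from B3LYP-D3(BJ)/def2-SVP in the gas phase, and a barrier is counted from the separated molecules. Splitting the electronic part between the molecules, the 19.5 kcal/mol of electronic energy to distort partner A, the 10.7 kcal/mol of electronic energy to distort partner B and the electronic interaction energy of -20.0 kcal/mol between them add up to the barrier of 10.2 kcal/mol in electronic energy above the separated molecules at B3LYP-D3(BJ)/def2-SVP in the gas phase. The ring product lies at a -41.8 kcal/mol reaction energy in free energy (harmonic, 1 M) between the separate, relaxed molecules of the two sides at PBE0-D3(BJ)/def2-SVP//B3LYP-D3(BJ)/def2-SVP in the gas phase. The choice of method matters for the climb: one of the other functionals yields a 28.1 kcal/mol barrier in free energy (harmonic, 1 M) above the separated molecules at ωB97X-D/6-311+G(d,p)//B3LYP-D3(BJ)/def2-SVP in the gas phase. The reference method of this account returns a 21.0 kcal/mol barrier in free energy (harmonic, 1 M) above the separated molecules at PBE0-D3(BJ)/def2-SVP//B3LYP-D3(BJ)/def2-SVP in the gas phase. The blind forecast of 30.0 kcal/mol for the barrier in free energy (harmonic, 1 M) above the separated molecules at PBE0-D3(BJ)/def2-SVP//B3LYP-D3(BJ)/def2-SVP in the gas phase came out 9.0 kcal/mol too high. For steps of this kind the more reliable ωB97M-V/def2-TZVP puts the reaction energy about 8 kcal/mol higher than PBE0-D3(BJ)/def2-SVP does, which would make it about -34 kcal/mol in free energy for this step.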